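Exam question: how high is the barrier of the step `C1CC1[N+:2](=[CH2:8])[O-:4].N#CC[C:3]#[CH:1]>>N#CC[C:3]1=[CH:1][O:4][N:2](C2CC2)[CH2:8]1`, and what exactly does that number stand for?

On the left, N2 bears the cyclopropyl group, a formal positive charge and O4, which holds a formal negative charge; C8 is a methylene end joined to N2 by a double bond. In the alkyne, C1 is the terminal carbon with its hydrogen, and C3 carries the cyanomethyl group. Two bonds must form, C8-C3 and O4-C1, closing a ring of five atoms: C3, C1, O4, N2 and C8. C8-N2 drops to a single bond, and C3-C1 drops to a double bond. The step drawn here, read from left to right, is a 1,3-dipolar cycloaddition of a nitrone to an alkyne.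

The forecaster judged the pairing of C3 with C8 to be the less accessible one and the one less favoured by orbital matching. It reasoned that the cyanomethyl group would activate the alkyne only weakly. It expected the linear alkyne to pay for bending at the saddle point. The forecaster concluded that these points should lift the barrier. The forecaster expected the step to be strongly downhill in electronic energy, since two new sigma bonds and a five-membered ring would replace pi bonds and the product would keep an alkene.

A barrier is only a number once its terms are fixed. The setting, unless another is named: electronic energy, ωB97M-V/def2-TZVP//B3LYP-D3(BJ)/def2-SVP, the gas phase, with a barrier measured from the separated molecules. The climb to the saddle point comes to a barrier of 12.3 kcal/mol in electronic energy above the separated molecules at ωB97M-V/def2-TZVP//B3LYP-D3(BJ)/def2-SVP in the gas phase. The blind forecast of 17.5 kcal/mol for the barrier in electronic energy above the separated molecules at ωB97M-V/def2-TZVP//B3LYP-D3(BJ)/def2-SVP in the gas phase turned out 5.2 kcal/mol too high.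

The level of theory is the next thing to vary. One set of structures, the saddle point and the minima on both sides as optimised at B3LYP-D3(BJ)/def2-SVP, gives a barrier in electronic energy above the separated molecules in the gas phase of 7.5 kcal/mol at B3LYP-D3(BJ)/def2-SVP, 9.4 kcal/mol at M06-2X/6-31G(d), 13.9 kcal/mol at ωB97X-D/def2-TZVP and 12.3 kcal/mol at ωB97M-V/def2-TZVP. Two of the gaps can be written out. Set against B3LYP-D3(BJ)/def2-SVP, M06-2X/6-31G(d)//B3LYP-D3(BJ)/def2-SVP raises the barrier, counted from the separated molecules, by 1.9 kcal/mol; both barriers are in electronic energy in the gas phase. Likewise, set against B3LYP-D3(BJ)/def2-SVP, ωB97X-D/def2-TZVP//B3LYP-D3(BJ)/def2-SVP raises the barrier, counted from the separated molecules, by 6.4 kcal/mol; both barriers are in electronic energy in the gas phase.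

Where the step leads is the last question. For the energy of the whole step, the blind forecast of -46.0 kcal/mol for the reaction energy in electronic energy between the separate, relaxed molecules of the two sides at ωB97M-V/def2-TZVP//B3LYP-D3(BJ)/def2-SVP in the gas phase turned out 7.2 kcal/mol too high. The calculation gives a reaction energy of -53.2 kcal/mol in electronic energy between the separate, relaxed molecules of the two sides at ωB97M-V/def2-TZVP//B3LYP-D3(BJ)/def2-SVP in the gas phase. The path shows a reaction energy of -42.5 kcal/mol in electronic energy between the minima at the two ends of the path at ωB97M-V/def2-TZVP//B3LYP-D3(BJ)/def2-SVP in the gas phase. The same path shows a reaction energy of -40.6 kcal/mol in electronic energy between the minima at the two ends of the path at B3LYP-D3(BJ)/def2-SVP in the gas phase.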